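`CC(C)O[C:9](=[O:7])[CH:2]=[C:8]=[O:1].C[C:10]#[CH:4]>>CC(C)O[c:9]1[o:7][c:10](C)[cH:4][c:8](=[O:1])[cH:2]1` is the methyl member and `CC(C)O[C:9](=[O:7])[CH:2]=[C:8]=[O:1].Cl[C:10]#[CH:4]>>CC(C)O[c:9]1[o:7][c:10](Cl)[cH:4][c:8](=[O:1])[cH:2]1` is the chloro member. Read from left to right, both reactions drawn here are of one class: each is a [4+2] cycloaddition of an alpha-oxoketene with an alkyne to a 4H-pyran-4-one.

The single change between the two structures is the group on C10 of the alkyne: a methyl group in the methyl member, a chlorine atom in the chloro member. The alkyne is thus propyne in the methyl member and chloroethyne in the chloro member. C10 gains a bond in the reaction, and the changed group sits directly on that reacting atom. The other end of the triple bond, C4, carries a hydrogen. The alpha-oxoketene is one and the same molecule in both members: C2 carries one hydrogen and stands between the ketene carbon C8, double-bonded to O1, and the ester carbon C9, which holds the carbonyl oxygen O7 and an isopropoxy group. Two bonds form, O7-C10 and C8-C4, and no bond breaks. C10-C4 goes from a triple to a double bond, O7-C9 drops to a single bond, C2-C8 drops to a single bond, and C9-C2 rises to a double bond. Each product is a six-membered ring with one oxygen in it. The isopropoxy group stays on C9 and the changed group on C10, on either side of O7, and C8 carries O1 as the ring ketone.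

No lower barrier is named where the two lie within 1.0 kcal/mol; both media use one set of geometries, optimised in the gas phase; either member's barrier starts from the separated molecules; every barrier below is an electronic energy at B3LYP-D3(BJ)/def2-SVP. In the gas phase the barrier is 14.8 kcal/mol for the methyl member and 17.4 kcal/mol for the chloro member; the methyl member's is the lower by 2.6 kcal/mol. The methyl member comes to a barrier of 16.1 kcal/mol in a conductor-like polarizable continuum model of acetonitrile, the chloro member to one of 19.3 kcal/mol; the gap is 3.2 kcal/mol, and the lower barrier is the methyl member's. Between the gas phase and the conductor-like model of acetonitrile the two barriers move by +1.3 kcal/mol (the methyl member) and +1.9 kcal/mol (the chloro member); the gap, the chloro member's barrier less the methyl member's, goes from +2.6 kcal/mol to +3.2 kcal/mol: a move of 0.6 kcal/mol. Among 301 counted pairs that 218 reactions of the class form, 2.6 kcal/mol is the median size of a barrier's move and 0.4 kcal/mol that of a gap's; eight of ten gaps move by 0.7 kcal/mol or less; the order that is called in the gas phase, in 196 pairs, stands in the conductor-like model of acetonitrile in 170, is turned round in 2 and is too close to call in 24; the class's count takes in this pair too. If a further pair of this class is in question, take the gap in the gas phase as the estimate of the gap in the conductor-like model of acetonitrile, usually to within 0.7 kcal/mol; a single barrier is another matter: its median move, 2.6 kcal/mol, is at least twice the gap's, 0.4 kcal/mol; what is counted is what the change of medium does to a pair's gap, not the error of the continuum model. Here the gap moves by 0.6 kcal/mol, which is within the allowance of 0.7 kcal/mol; the order of the two holds, with the methyl member the lower in the gas phase as in the conductor-like model of acetonitrile.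

How often such an estimate holds was counted on some computed cases of the class; for further cases it may hold less often.

Outside that comparison, on the same geometries, the more reliable ωB97M-V/def2-TZVP gives gas-phase barriers of 22.6 kcal/mol for the methyl member and 25.2 kcal/mol for the chloro member.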